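`CC(=O)[C:4]#[CH:7].C[S:6][OH:3]`

The bonds to be made are C7-H3 and C4-S6, and the bond to be broken is O3-H3, in `CC(=O)[C:4]#[CH:7].C[S:6][OH:3]>>CC(=O)[C:4](=[CH2:7])[S@@:6](C)=[O:3]`. As drawn, from left to right, this step is a syn addition of a sulfenic acid to an alkyne over five centres, giving the vinyl sulfoxide. One partner is an alkynyl ketone: C4 carries the acetyl group and is triply bonded to C7, the terminal carbon, which bears one hydrogen. The other partner is methanesulfenic acid, in which S6 carries a methyl group and O3, and O3 carries H3. H3 passes from O3 to C7, which becomes a methylene end with two hydrogens. S6 attaches to C4. C7-C4, a triple bond on the left, stands as a double bond on the right. The single product molecule has C4 bonded to the acetyl carbon, to S6 and to C7. Its S6 carries the methyl group, C4 and a doubly bonded O3 with no hydrogen, and it is drawn as a stereocentre of defined configuration. The comparison is of electronic energies in the gas phase; the two levels differ in how the energy is computed, not in the structures: the geometries are those of B3LYP-D3(BJ)/def2-SVP; reaction energies are differences between the separate, relaxed molecules of the two sides. From M06-2X/def2-TZVP to ωB97M-V/def2-TZVP this step's reaction energy goes from -33.8 kcal/mol to -36.0 kcal/mol; the shift is -2.2 kcal/mol. Among the 339 steps counted for this class, the shift has its median at -2.9 kcal/mol; -3.4 kcal/mol to -2.5 kcal/mol holds eight of ten; this step, one of those counted, lies over that span. For a further step in this class, take 2.9 kcal/mol off the value at M06-2X/def2-TZVP, and the result estimates that step's reaction energy at ωB97M-V/def2-TZVP, with a margin of 0.5 kcal/mol (how far that span reaches from its median); such a margin covers the move from one level to the other and says nothing of the error left at the second. Applied to this step, the rule turns -33.8 kcal/mol into -36.7 kcal/mol (less 2.9 kcal/mol); the value computed at ωB97M-V/def2-TZVP is -36.0 kcal/mol, 0.7 kcal/mol away, outside the margin; without the median shift the two values lie 2.2 kcal/mol apart.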